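`CC(C)(C)[CH:2]=[N+:4]=[N-:8].FC(F)[C:5]#[CH:3]>>CC(C)(C)[C@H:2]1[N:4]=[N:8][C:5](C(F)F)=[CH:3]1`

`c1ccc([CH:2]=[N+:4]=[N-:8])cc1.FC(F)[C:5]#[CH:3]>>FC(F)[C:5]1=[CH:3][C@@H:2](c2ccccc2)[N:4]=[N:8]1`

The pair shown is made of two reactions of a single class: from left to right as drawn, a 1,3-dipolar cycloaddition of a diazo compound to an alkyne each time.

In the tert-butyl member and the phenyl member alike, one partner on the left-hand side is the alkyne, with its triple bond C3-C5, a difluoromethyl group on C5 and a hydrogen on C3. The other molecule on that side is, in each case, a diazo compound with the chain C2, N4, N8, in which C2 is doubly bonded to N4, N4 carries a formal positive charge and N8 a formal negative charge. The right-hand side of each reaction is a single molecule with a ring of five atoms: C2, N4, N8, C5 and C3. Two bonds form, C2-C3 and N8-C5, and they close this ring. No connection between atoms is gone in the drawing. C2-N4 drops to a single bond, C3-C5 is drawn as a double bond on the right-hand side, and the formal charges on N4 and N8 are absent there. The one group that is changed sits on C2, an atom whose bonds change: tert-butyl in the tert-butyl member, phenyl in the phenyl member. On the left-hand side C2 is the carbon end of the diazo chain, on the right-hand side the ring carbon between N4 and C3.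

Neither the level nor the medium changes: each number is a reaction energy at B3LYP-D3(BJ)/def2-SVP in the gas phase; the same structures, optimised at B3LYP-D3(BJ)/def2-SVP, are used for both kinds of energy, and the harmonic frequencies come from that level; for both members the reaction energy is taken between the separate, relaxed molecules of the two sides, right-hand side less left-hand side; which member has the lower, that is the more negative, reaction energy is said only for differences above 1.0 kcal/mol; the conditions behind a free energy are an ideal gas at 1 atm for each molecule, and 298.15 K; two molecules end as one in both reactions: translation and rotation are given up for vibration, a loss of entropy that the free energy counts and the electronic energy does not. Taken in electronic energy, the reaction energy is -61.2 kcal/mol in the tert-butyl member's case and -52.5 kcal/mol in the phenyl member's: the tert-butyl member is lower in reaction energy by 8.7 kcal/mol. The tert-butyl member's reaction energy in free energy amounts to -42.6 kcal/mol, the phenyl member's to -35.7 kcal/mol: the tert-butyl member is lower in reaction energy by 6.9 kcal/mol. The phenyl member's reaction energy less the tert-butyl member's equals the energy of an exchange on paper, in which the phenyl member's reaction runs forwards and the tert-butyl member's backwards. On going from electronic energy to free energy the reaction energy of the tert-butyl member shifts by +18.6 kcal/mol, the one of the phenyl member by +16.8 kcal/mol; the difference reads +8.7 kcal/mol in electronic energy and +6.9 kcal/mol in free energy and so changes by 1.8 kcal/mol. The count for this class covers 329 pairs built from 315 reactions: 0.5 kcal/mol is the median size of a difference's change, 17.5 kcal/mol that of a reaction energy's shift; in eight pairs out of ten the change is 1.3 kcal/mol or less; for the 261 pairs that can be ranked in electronic energy, the ranking in free energy is the same in 231, reversed in none and too close to call in 30; this pair is part of that count. For one more pair from the class, take the difference as it stands in electronic energy and use that value in free energy: eight pairs out of ten stay within 1.3 kcal/mol; in 231 of the 261 ranked pairs the lower member stays the same; single reaction energies are shifted at least twice as much, 17.5 kcal/mol against 0.5 kcal/mol in the median; what is measured is the change of the kind of energy, not the error of the harmonic treatment. Carried over unchanged, this pair's difference would be off by 1.8 kcal/mol, outside the 1.3 kcal/mol allowed; in electronic energy as in free energy, the lower reaction energy belongs to the tert-butyl member.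

How often such an estimate holds was counted on some computed cases of the class; for further cases it may hold less often.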